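Bonds to make, bonds to break: the labels for all of them stand in `O=C(C(F)(F)F)[C:7]1=[CH:3][CH2:6][CH2:1][CH:9]=[CH:12]1.[CH2:13]=[CH2:4]>>O=C(C(F)(F)F)[c:7]1[cH:3][cH:6][cH:1][cH:9][cH:12]1.[CH3:13][CH3:4]`. As drawn, from left to right, this step is a transfer of two hydrogens from a dihydroarene to an alkene, drawn as one step. H6-C13 and H1-C4 are the two new bonds to hydrogen, and H6-C6 and C1-H1 are the two that break. The molecule that gives up H6 and H1 is a six-membered carbon ring, read round as C7, C3, C6, C1, C9, C12 and back to C7. It has two ring double bonds, C7-C3 and C9-C12, and C7 and C12 are joined by a single bond, so the four carbons C3, C7, C12 and C9 form a conjugated diene. C6 and C1 are the two neighbouring saturated ring carbons, and each carries two hydrogens, of which one is transferred. C3, C9 and C12 carry one hydrogen each. C7 carries none; it bears the one substituent on the ring, a trifluoroacetyl group, attached through its carbonyl carbon. The other molecule is ethene, with C13 and C4 joined by a double bond, each a methylene end with nothing else on it. H6 leaves C6 for C13, and H1 leaves C1 for C4. C13-C4 drops to a single bond. C6-C1, C6-C3, C1-C9 and C7-C12 gain double-bond character, while C7-C3 and C9-C12, double as drawn on the left, end as bonds of a benzene ring. That new benzene ring keeps the trifluoroacetyl group on C7, and C13 and C4 are now the two methyl carbons of ethane. Geometries from B3LYP-D3(BJ)/def2-SVP; on them electronic energies in the gas phase, barriers from the separated molecules. Between B3LYP-D3(BJ)/def2-SVP and B3LYP-D3(BJ)/def2-TZVP this step's barrier moves by +4.0 kcal/mol: from 21.8 kcal/mol to 25.8 kcal/mol. The class's own record, 33 steps computed alike: a median move of +4.1 kcal/mol, eight of ten from +3.4 kcal/mol to +4.9 kcal/mol: this step lies inside that span. For a next step of this class computed alike: add the class's median to the barrier at B3LYP-D3(BJ)/def2-SVP and allow for 0.8 kcal/mol: in eight of ten or more of these steps the sum lay that near the barrier at B3LYP-D3(BJ)/def2-TZVP. For this step the sum is 25.9 kcal/mol and the barrier at B3LYP-D3(BJ)/def2-TZVP 25.8 kcal/mol: 0.1 kcal/mol apart, within the allowance; without the median added the miss is 4.0 kcal/mol; this step is one of the 33 steps counted. This step's barrier is better taken from ωB97M-V/def2-TZVP, which on the same geometries gives 33.2 kcal/mol.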